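On the reacting atoms of `C/[CH:5]=[C:4](\N)[C:3](C)(O)[CH:7]=O>>C[CH:5]([CH:7]=O)/[C:4](N)=[C:3](/C)O` sit a methyl group and a hydroxyl group at C3, an amino group at C4, a methyl group and one hydrogen at C5, and a doubly bonded oxygen and one hydrogen at C7. A class means here the same pattern of bonds that form, break or change their order, between the same elements; its members are steps of two public data sets, computed anew. The reactant is an open-chain aldehyde. C7 is its formyl carbon, attached to C3, a saturated carbon that carries four different groups: the formyl group, the hydroxyl group, the methyl group and the alkene carbon C4. C4 and C5 are joined by the one carbon-carbon double bond of the molecule, and the amino group stands directly on that double bond. The atoms C3, C4 and C5 make up a three-carbon unit with a saturated end at C3 and an alkene end at C5. In this step the formyl group passes from one end of that unit to the other. C3-C7 breaks and C7-C5 forms, with C7 keeping its oxygen and its hydrogen. In the same step C3-C4 rises to a double bond and C4-C5 drops to a single bond. The hydroxyl, amino and methyl groups stay on the carbons that carry them in the reactant, and every hydrogen stays in place. At the saddle point the reacting atoms C3, C4, C5 and C7 form a ring of four atoms. The product is again an aldehyde, now with its formyl group on C5, a saturated carbon that also bears a methyl group and one hydrogen. New in it is the double bond C3-C4: the hydroxyl group stands on an alkene carbon, as in an enol, and the amino group stands on the other carbon of the same double bond. Geometries from B3LYP-D3(BJ)/def2-SVP; on them electronic energies in the gas phase, barriers from the minimum at the reactant end of the path. From B3LYP/def2-SVP to B3LYP-D3(BJ)/def2-SVP this step's barrier goes from 40.2 kcal/mol to 40.2 kcal/mol: by 0.0 kcal/mol. Among the 808 steps of its class computed alike the median move is -0.4 kcal/mol; between -1.4 kcal/mol and +0.4 kcal/mol lie eight of ten: this step lies inside that span. Between B3LYP/def2-SVP and B3LYP-D3(BJ)/def2-SVP the class's median move is small, -0.4 kcal/mol: on a next step of this class computed alike it is the allowance that counts: 1.0 kcal/mol around the barrier at B3LYP/def2-SVP with the median added, as in eight of ten or more of these steps. On this step itself 40.2 kcal/mol with the median added gives 39.8 kcal/mol, 0.4 kcal/mol from the 40.2 kcal/mol at B3LYP-D3(BJ)/def2-SVP: within that allowance; with nothing added the two barriers lie 0.0 kcal/mol apart; this step is one of the 808 steps counted.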